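Before trusting any number, look at what the drawing alone allows: `c1ccc([C:3]#[N+:1][CH-:4][C:6](C2CC2)=[O:7])cc1>>c1ccc(-[c:3]2[o:7][c:6](C3CC3)[cH:4][n:1]2)cc1`. C3 carries the phenyl ring and is bonded to N1, and N1 carries the formal positive charge. C4, the next atom along the chain, carries one hydrogen and the formal negative charge. C6 carries the cyclopropyl group and is bonded to O7 as a carbonyl group. The two ends of this chain are C3 and O7, and the one new bond drawn joins them: C3-O7 forms. On the left, C3-N1 is drawn as a triple bond, C6-O7 as a double bond and C4-C6 as a single bond. On the right, these atoms are members of a ring of five atoms, with the phenyl ring and the cyclopropyl group still in place on C3 and C6.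

The step drawn here, read from left to right, is a ring closure of a C-acyl nitrile ylide to an oxazole.

The saddle point and the minima on both sides were optimised at B3LYP-D3(BJ)/def2-SVP, and every other level here is a single point on those geometries. What has to be known? How high is the barrier at the level of the geometries? What does each other level give for it? What does each level give for the reaction energy? And how far does each barrier stand from the one at the level of the geometries?

Energies are given in electronic energy at B3LYP-D3(BJ)/def2-SVP in the gas phase and a barrier is counted from the reactant at its lowest located minimum, unless something else is named. For this ring closure, the calculation gives a barrier of 1.2 kcal/mol at B3LYP-D3(BJ)/def2-SVP in the gas phase, in electronic energy, above the reactant at its lowest located minimum. A sceptic asks next for a single point with another functional, which brings a barrier of 1.8 kcal/mol at M06-2X/6-31G(d)//B3LYP-D3(BJ)/def2-SVP in the gas phase, in electronic energy, above the reactant at its lowest located minimum. That functional with another basis set yields a barrier of 2.5 kcal/mol at M06-2X/def2-TZVP//B3LYP-D3(BJ)/def2-SVP in the gas phase, in electronic energy, above the reactant at its lowest located minimum. A third functional enters with a barrier of 1.5 kcal/mol at ωB97X-D/def2-SVP//B3LYP-D3(BJ)/def2-SVP in the gas phase, in electronic energy, above the reactant at its lowest located minimum. Its partner on the other basis set comes to a barrier of 1.8 kcal/mol at ωB97X-D/def2-TZVP//B3LYP-D3(BJ)/def2-SVP in the gas phase, in electronic energy, above the reactant at its lowest located minimum.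

Now the reaction energies, in the same order of levels. What separates the open chain from the closed ring? The level of the geometries has a reaction energy of -38.1 kcal/mol at B3LYP-D3(BJ)/def2-SVP in the gas phase, in electronic energy, between the reactant and the product, each at its lowest located minimum. The next single point brings a reaction energy of -47.2 kcal/mol at M06-2X/6-31G(d)//B3LYP-D3(BJ)/def2-SVP in the gas phase, in electronic energy, between the reactant and the product, each at its lowest located minimum. Its companion on the other basis set yields a reaction energy of -43.2 kcal/mol at M06-2X/def2-TZVP//B3LYP-D3(BJ)/def2-SVP in the gas phase, in electronic energy, between the reactant and the product, each at its lowest located minimum. The third functional enters with a reaction energy of -45.4 kcal/mol at ωB97X-D/def2-SVP//B3LYP-D3(BJ)/def2-SVP in the gas phase, in electronic energy, between the reactant and the product, each at its lowest located minimum. The last single point comes to a reaction energy of -43.4 kcal/mol at ωB97X-D/def2-TZVP//B3LYP-D3(BJ)/def2-SVP in the gas phase, in electronic energy, between the reactant and the product, each at its lowest located minimum.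

A row of barriers still leaves the size of each shift to be stated, so each level must be set against the level of the geometries, one at a time. Set against B3LYP-D3(BJ)/def2-SVP, M06-2X/6-31G(d)//B3LYP-D3(BJ)/def2-SVP moves the barrier, counted from the reactant at its lowest located minimum, by 0.6 kcal/mol: the two values count as about the same; both barriers are in electronic energy in the gas phase. Next, set against B3LYP-D3(BJ)/def2-SVP, M06-2X/def2-TZVP//B3LYP-D3(BJ)/def2-SVP raises the barrier, counted from the reactant at its lowest located minimum, by 1.3 kcal/mol; both barriers are in electronic energy in the gas phase. Turning to the third functional, set against B3LYP-D3(BJ)/def2-SVP, ωB97X-D/def2-SVP//B3LYP-D3(BJ)/def2-SVP moves the barrier, counted from the reactant at its lowest located minimum, by 0.3 kcal/mol: the two values count as about the same; both barriers are in electronic energy in the gas phase. Lastly, set against B3LYP-D3(BJ)/def2-SVP, ωB97X-D/def2-TZVP//B3LYP-D3(BJ)/def2-SVP moves the barrier, counted from the reactant at its lowest located minimum, by 0.6 kcal/mol: the two values count as about the same; both barriers are in electronic energy in the gas phase.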